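In `C[C@@H:4]1[CH:2]=[C:5](c2ccc(F)cc2)[CH2:3][C:1](=O)[O:9]1` two bonds have to break, C3-C1 and C4-O9. No new pair of atoms is joined anywhere in the molecule. The remaining changes are changes of order: C3-C5 rises to a double bond, C2-C4 rises to a double bond, O9-C1 rises to a double bond, and C5-C2 drops to a single bond. The drawn molecule is a six-membered ring with one oxygen atom in it. Walking round from O9, the ring runs through C1, which carries the carbonyl oxygen, then C3, then C5, which carries the fluorophenyl group, then C2, then C4, which carries the methyl group, and back to O9. Every bond of that ring stands on the list of changes. The whole step reads `C[C@@H:4]1[CH:2]=[C:5](c2ccc(F)cc2)[CH2:3][C:1](=O)[O:9]1>>C/[CH:4]=[CH:2]/[C:5](c1ccc(F)cc1)=[CH2:3].O=[C:1]=[O:9]`. C1 leaves with O9 and the carbonyl oxygen as `O=C=O`, and the four carbons C3, C5, C2 and C4 stay behind as an open chain with two double bonds, C3 as its methylene end.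

The fork lies in the geometry of the new double bond at C2-C4, and the bonds that change are the same on both sides. The E-alkene path ends in `[CH2:3]=[C:5](/[CH:2]=[CH:4]/C)c1ccc(F)cc1`, where the methyl group and C5 stand on opposite sides of that double bond. The Z-alkene path is written `C[C@H:4]1[CH:2]=[C:5](c2ccc(F)cc2)[CH2:3][C:1](=O)[O:9]1>>C/[CH:4]=[CH:2]\[C:5](c1ccc(F)cc1)=[CH2:3].O=[C:1]=[O:9]`. It starts from `C[C@H:4]1[CH:2]=[C:5](c2ccc(F)cc2)[CH2:3][C:1](=O)[O:9]1`, drawn with the opposite sense at C4, and ends in `[CH2:3]=[C:5](/[CH:2]=[CH:4]\C)c1ccc(F)cc1`, where the methyl group and C5 stand on the same side. The two drawn reactants are mirror images, and either enantiomer can take either path. Both paths release the same small molecule.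

The bonds themselves serve as the measure of progress along each path, and by bond order is meant the Wiberg bond order in the IAO basis, by charge the IAO charge, at B3LYP-D3(BJ)/def2-SVP. Three questions are open. Which of the two breaking bonds has come further when each path reaches its transition state? How high is each transition state? And in what do the two transition states differ?

Take the E-alkene path to its saddle point and look at the two breaking bonds. C4-O9 is further along than C3-C1 at the E-alkene transition state. In figures, C3-C1 stands at 27% of its change in bond order at the E-alkene transition state.

The same two bonds are the ones to read on the Z-alkene path. At the Z-alkene transition state, C4-O9 is further along than C3-C1. In figures, C3-C1 stands at 33% of its change in bond order at the Z-alkene transition state.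

Next comes the height of the two saddle points. What follows is electronic energy at ωB97M-V/def2-TZVP on geometries from B3LYP-D3(BJ)/def2-SVP in the gas phase wherever nothing else is named, with each barrier counted from the reactant at its lowest located minimum. Set side by side, going from the E-alkene path to the Z-alkene path raises the barrier in electronic energy above the reactant at its lowest located minimum at ωB97M-V/def2-TZVP//B3LYP-D3(BJ)/def2-SVP in the gas phase by 11.0 kcal/mol, from 37.4 kcal/mol to 48.4 kcal/mol. With both barriers in hand, the E-alkene path is favoured over the Z-alkene path, of the paths computed.

What sets the two transition states apart? A first question concerns their place between reactant and products. The transition state is central in both paths. A second concerns the oxygen side of the ring and the charges on the atoms of the two breaking bonds. The two paths are about the same in the share of its change in bond order that C4-O9 has made, the charge on C3, the charge on C4, the charge on O9 and the charge on C1, all at the transition state. That leaves the carbon-carbon bond that breaks. How far has it come on each path? The share of its change in bond order that C3-C1 has made at the E-alkene transition state, 27%, is smaller than that at the Z-alkene transition state, 33%.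

Now the separated products of each path, each alkene beside its carbon dioxide. The reaction energy in electronic energy between the separate, relaxed molecules of the two sides at ωB97M-V/def2-TZVP//B3LYP-D3(BJ)/def2-SVP in the gas phase on the Z-alkene path, 6.2 kcal/mol, is higher than that on the E-alkene path, 3.7 kcal/mol. For the same two transition states, the barrier in electronic energy above the reactant at its lowest located minimum at B3LYP-D3(BJ)/def2-SVP in the gas phase on the Z-alkene path, 41.9 kcal/mol, is higher than that on the E-alkene path, 31.8 kcal/mol.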